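The bonds that form and break come first for me, and I find them in this cobalt hydride holding an alkene side-on: `[CoH:6]<-1(<-[P:1](C)(C)C)(<-[C-:3]#[O+])(<-[CH2:5]=[CH:4]1[C@H](C#CC#CC/C=C\CCCC=C)O)<-[C-]#[O+]>>[Co:6]([CH2:5][CH2:4][C@H](C#CC#CC/C=C\CCCC=C)O)(<-[C-]#[O+])(<-[P:1](C)(C)C)<-[C-:3]#[O+]`. C4-H6 forms, and Co6-H6 and Co6-C4 pass into an agostic contact. The step is a hydride shift from cobalt to the inner carbon of a bound alkene. I look at the metal next. The ligands on Co6 at the start include trimethylphosphine and two carbon monoxide ligands. On C4 sits a hydroxyl-bearing carbon, and its chain carries a diyne and ends in a terminal alkene. The origin of the energies and structures is OrbMol v2, a neural network potential; OrbMol v2 aims to copy ωB97M-V/def2-TZVPD, and a small network taught at that level on similar steps corrected geometries and energies alike. I check how the moving parts start out. The alkene starts lined up with the bond from Co6 to H6. On Co6, P1 starts opposite H6, and at the end it still stands opposite H6.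

The forecaster had the drawing, the kind of step, the method and a note on the starting form, and no number. The forecaster reasoned that the strongly donating phosphine weakened the metal-hydrogen bond and made H6 hydridic, so only a modest bend was needed to bring it to C4. It judged that the carbonyls kept the metal from holding the alkene too tightly, which also favoured a low barrier. It expected the crowding at C4 and the electron-withdrawing carbon beside it to add a little to the barrier, and it treated the diyne chain as a spectator. It reasoned that the electron-short alkyl regained part of what it lost through a contact from the new chain, and that the new bonds nearly offset the lost ones, leaving the step slightly uphill. It judged the saddle point somewhat late, with the metal still in contact with H6 and the new carbon-hydrogen bond still long.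

Now I turn to what came out. Barriers count from the starting form, in gas-phase electronic energy. The step needs a climb of 1.8 kcal/mol to the saddle point. The barrier rests on one initial conformer. I set the forecast beside it. For the barrier the forecast was 8.0 kcal/mol, 6.2 kcal/mol too high. Does the step end above its start? The step ends 1.3 kcal/mol below its start. The forecast of 3.0 kcal/mol for end minus start turned out 4.3 kcal/mol too high. I pause on these energies. One barrier of the step, forward or back, lies near the error of the method. Electronic energies contain no zero-point energy, while a hydrogen moves in this step.

How far has H6 travelled at the saddle point? C4-H6 is 1.63 Å at the transition state and 1.23 Å in the product form. The guess for C4-H6 at the transition state, 1.70 Å, was 0.07 Å too long. And what of the hold of the metal on H6? Co6-H6 goes from 1.47 Å in the reactant form to 1.49 Å at the saddle point and to 1.62 Å in the product form. For Co6-H6 in the transition state the guess stood at 1.52 Å, 0.03 Å too long. I follow the inner carbon. At the transition state Co6-C4 stands at 2.10 Å; it is 2.13 Å in the reactant form and 2.13 Å in the product form. Then the terminal carbon. At the saddle point Co6-C5 is 2.06 Å, in the product form 1.97 Å. What happens to the alkene itself? In the reactant form C4-C5 is 1.37 Å, at the saddle point 1.40 Å, in the product form 1.47 Å. And the phosphine? In the reactant form Co6-P1 is 2.17 Å, at the saddle point 2.15 Å, in the product form 2.12 Å. I look again at the end of the step. At the end H6 and C4 are held by Co6 in an agostic contact that is not drawn.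

I note the remaining points for myself. All three points were calculated with paired spins, as a singlet. Forms with the ligands rearranged were not computed. No other reactive group of the molecule was tested. The drawing fixed which carbon ends on cobalt, and the calculation did not choose it.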